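Start with the drawing, and ask what you can read from it: `CC(=O)[N-:9][N+:5](C)=[CH2:1].CO[CH:7]=[CH2:6]>>CO[C@@H:7]1[CH2:1][N:5](C)[N:9](C(C)=O)[CH2:6]1`.

The step drawn here, read from left to right, is a 1,3-dipolar cycloaddition of an azomethine imine to an alkene.

What sits on the reacting atoms? In the azomethine imine you find a chain of three atoms: C1, N5 and N9. C1 is a methylene end, doubly bonded to N5. N5 carries a methyl group and the formal positive charge. N9 carries an acetyl group and the formal negative charge. And the alkene? It is methyl vinyl ether, with a carbon-carbon double bond between C7 and C6. C7 bears the methoxy group and one hydrogen, and C6 is a methylene end.

Which bonds change? You need two new bonds: C1-C7 forms, and N9-C6 forms. C1-N5 drops to a single bond, and C7-C6 drops to a single bond.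

What do you get? The product is a five-membered ring of C1, N5, N9, C6 and C7, with the two nitrogens as neighbours. Neither nitrogen bears a formal charge there, and C7 is drawn as a stereocentre.

Nothing was optimised in a solvent model: the gas-phase geometries are kept, and the energy in such a model is computed on them as they are; as its zero a barrier has the separated molecules; every barrier here is an electronic energy at B3LYP-D3(BJ)/def2-SVP.

The barrier of this step is 12.6 kcal/mol in the gas phase, 13.8 kcal/mol in a conductor-like polarizable continuum model of toluene; the shift with the change of medium is +1.2 kcal/mol.

Looking at all 222 counted steps of this class, a median shift of +1.6 kcal/mol is found, and a span of +0.8 kcal/mol to +2.6 kcal/mol for eight of ten; this step is one of the counted; it lies within that span.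

If a further step of this class is in question, add 1.6 kcal/mol to the value in the gas phase, and the result estimates that step's barrier in the conductor-like model of toluene, the margin being 1.0 kcal/mol (so far does the span reach from its median); the margin speaks of the shift alone and leaves open whether the continuum model is right; with 1.0 kcal/mol of margin on 1.6 kcal/mol, eight cases of ten share the sign of the shift, while its size runs from +0.8 kcal/mol to +2.6 kcal/mol.

Taking this step as the case, 12.6 kcal/mol plus 1.6 kcal/mol is 14.2 kcal/mol; computed in the conductor-like model of toluene, the barrier is 13.8 kcal/mol; the two lie 0.4 kcal/mol apart, inside the margin; with nothing added the gap would be 1.2 kcal/mol.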